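`O=C(C(F)(F)F)[C:6]#[N+:7][S-:4].C1C[C:3](=[O:9])CCO1`

Take the bonds to be made and broken at C6, N7, S4, C3 and O9, and read them off the reaction as drawn: `O=C(C(F)(F)F)[C:6]#[N+:7][S-:4].C1C[C:3](=[O:9])CCO1>>O=C(C(F)(F)F)[C:6]1=[N:7][S:4][C:3]2(CCOCC2)[O:9]1`. As drawn, from left to right, this step is a 1,3-dipolar cycloaddition of a nitrile sulfide to a carbonyl group.

What are the two molecules? On the left stands the nitrile sulfide, a chain of three atoms: C6, N7 and S4. C6 is joined to N7 by a triple bond and N7 is joined to S4 by a single bond. The drawing gives N7 a formal positive charge and S4 a formal negative charge. S4 bears nothing beyond N7. C6 carries one further group, the trifluoroacetyl group: a carbonyl carbon with its own oxygen and a trifluoromethyl group. That carbonyl group plays no part in the bond changes. The partner is a six-membered ring of five carbons and one oxygen. The ketone carbon C3 stands across the ring from the ring oxygen, holds O9 by a double bond and has a methylene group on either side. O9 bears nothing beyond C3.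

Which bonds have to form? Two of them. C6-O9 forms, joining the carbon end of the chain to the carbonyl oxygen. S4-C3 forms, joining the sulfur end of the chain to the carbonyl carbon. And what has to break? As drawn, no bond breaks outright; two bonds give up order. C6-N7 drops to a double bond. O9-C3 drops to a single bond. The nitrogen-sulfur bond stays single in the drawing.

What do you get? A neutral product with a new five-membered ring of C6, N7, S4, C3 and O9, in which C3 is the one atom shared with the six-membered ring, and C6 still bears the trifluoroacetyl group.

Both barriers count from the separated molecules, at B3LYP-D3(BJ)/def2-SVP, with geometries and harmonic frequencies of that level, as ideal gases at 298.15 K and 1 atm each; in this class two molecules meet at the saddle point. Added here are the changes in zero-point energy and thermal enthalpy and the entropy term, which is minus the temperature times the change in entropy. In electronic energy 4.1 kcal/mol, in free energy 19.4 kcal/mol: this reaction's correction comes to +15.3 kcal/mol. The entropy term alone comes to +14.7 kcal/mol: at the saddle point two molecules move as one unit, and free motion has turned into vibration. Over 42 counted reactions of the class: a median of +13.8 kcal/mol, +12.3 kcal/mol to +15.1 kcal/mol for four in five; here it lies over that range. For a further reaction of the class: its electronic barrier plus 13.8 kcal/mol, margin 1.5 kcal/mol: enough in at least four of five counted reactions. This reaction's own sum, 17.9 kcal/mol, misses the computed 19.4 kcal/mol by 1.5 kcal/mol: inside the margin; the margin is the longer of that range's two sides from the median, so a reaction beyond the end nearer the median can still lie inside it.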